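In the azide `C[Si](C)(C)[N:7]=[N+:9]=[N-:3]` a trimethylsilyl group sits on N7, while N3 at the other end of the three-nitrogen chain carries no substituent. In the alkene `CC(=O)[C:2](C)=[CH2:6]` the double bond joins C6, a methylene end, to C2, which bears a methyl group and an acetyl group. The step as drawn is `C[Si](C)(C)[N:7]=[N+:9]=[N-:3].CC(=O)[C:2](C)=[CH2:6]>>CC(=O)[C@@:2]1(C)[N:3]=[N:9][N:7]([Si](C)(C)C)[CH2:6]1`. As drawn, from left to right, this step is a 1,3-dipolar cycloaddition of an azide to an alkene. The product `CC(=O)[C@@:2]1(C)[N:3]=[N:9][N:7]([Si](C)(C)C)[CH2:6]1` is a single molecule holding the atoms of both reactants in a ring of five atoms, closed through C2, N3, N9, N7 and C6. Two bonds are new on the product side: N7-C6 joins the silylated nitrogen to the methylene carbon, and N3-C2 joins the terminal nitrogen to the carbon bearing the acetyl group. No pair of atoms linked in the reactants is parted in the product. C6-C2 drops to a single bond, and N7-N9 drops to a single bond as well. The double bond of the ring lies between N9 and N3, and the formal charges of the azide, positive on N9 and negative on N3, are absent from the product. C2 carries four different groups, acetyl, methyl, N3 and C6, and the product is drawn as one of its two mirror forms at that centre. Reaction energies are differences between the separate, relaxed molecules of the two sides; electronic energies in the gas phase are used throughout; both levels are run on one set of geometries, from B3LYP-D3(BJ)/def2-SVP. From B3LYP/def2-SVP to B3LYP-D3(BJ)/def2-SVP this step's reaction energy goes from -12.5 kcal/mol to -20.3 kcal/mol: the reaction energy shifts by -7.8 kcal/mol. In this class, with 636 steps counted, the median shift is -7.5 kcal/mol, with eight of ten between -9.2 kcal/mol and -6.0 kcal/mol; this step, one of those counted, lies inside that span. For a further step of this class, its reaction energy at B3LYP/def2-SVP less 7.5 kcal/mol stands for the one at B3LYP-D3(BJ)/def2-SVP, with a margin of 1.7 kcal/mol, as far as that span reaches from the median; what the margin covers is the shift's spread among the counted steps, not the error of either level. This step by the rule: -12.5 kcal/mol less 7.5 kcal/mol comes to -20.0 kcal/mol, against -20.3 kcal/mol at B3LYP-D3(BJ)/def2-SVP; the difference, 0.3 kcal/mol, is inside the margin.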